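Two bonds to make in `COC(=O)[CH:4]=[N+:6]=[N-:5].c1coc(C[C:3]#[CH:1])n1>>COC(=O)[C@H:4]1[N:6]=[N:5][C:3](Cc2ncco2)=[CH:1]1`, none to break outright: C4-C1 forms between the diazo carbon and the terminal alkyne carbon, and N5-C3 forms between the end nitrogen of the diazo group and the substituted alkyne carbon. Now the partners. The dipole is methyl diazoacetate: C4 carries one hydrogen and the methyl ester group, with the ester's carbonyl carbon directly on C4. N6 is the middle nitrogen, with the formal plus charge, and N5 is the end nitrogen, with the formal minus charge. The other molecule is a terminal alkyne: C1 carries its hydrogen, and C3 carries a methylene group. That methylene links to an oxazole ring, five atoms with one oxygen and one nitrogen, at the ring carbon lying between those two heteroatoms. At the diazo end, C4-N6 drops to a single bond. At the alkyne, C1-C3 drops from a triple to a double bond. The new ring has five atoms: C4, N6, N5, C3 and C1. In the product the formal charges are gone, and C4 now has four single bonds, to its hydrogen, the ester carbon, N6 and C1.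

Of this reaction's class 31 reactions are computed by us and summarised on a card (the numbers of one class's reactions, counted together); each is, as drawn, a 1,3-dipolar cycloaddition of a diazo compound to an alkyne; they all pair a diazo compound with a terminal alkyne; the card takes, of each reaction, the path that bonds the substituted carbon of the alkyne to the nitrogen end of the dipole. All energies here are electronic, at ωB97M-V/def2-TZVP//B3LYP-D3(BJ)/def2-SVP in the gas phase, and a barrier is measured from the separated molecules. The card's barriers have a median of 15.5 kcal/mol; eight of ten lie between 10.4 kcal/mol and 18.7 kcal/mol. With each member left out in turn, the median of the others misses its barrier by 2.5 kcal/mol on the mean and comes within two kcal/mol for 55% of them. For this reaction the estimate, the median of the other members, is 15.4 kcal/mol. The calculation on this reaction itself puts the barrier at 18.5 kcal/mol. This barrier lies inside the span in which eight of ten of the card's barriers lie. The estimate missed by 3.1 kcal/mol, too low; that is larger than the card's mean error of 2.5 kcal/mol. At the saddle point, the card has C4-C1 between 2.17 Å and 2.25 Å in eight of ten reactions and estimates 2.23 Å; calculated: 2.21 Å; the card has N5-C3 between 2.26 Å and 2.41 Å in eight of ten reactions and estimates 2.36 Å; calculated: 2.28 Å.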